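The forecaster thought first of a four-centre exchange, in which one carbon-nitrogen bond is traded for another alongside a double bond. The structures themselves are `[H]/[N:3]=[C:5](\C)N`, an amidine, and `C=[CH:9][N:8](C)C`, an enamine, and the single product is `C=[CH:9][NH:3][C:5](C)(N)[N:8](C)C`. Read off the drawings, N8-C5 forms, C9-N3 forms and N8-C9 breaks, while the C5-N3 bond, drawn double in the reactant, drops to a single bond in the product. The reacting atoms N3, C5, N8 and C9 make a ring of four atoms at the transition state.

The forecaster reasoned that such a four-membered arrangement should give poor orbital overlap and should therefore be costly. It reasoned further that the breaking bond would be a strong one, stiffened by donation of the nitrogen lone pair into the vinyl group. The forecaster judged that C5 would accept N8 readily, but, probably mistakenly, that C9 would have the wrong polarity to accept N3; C9 is in fact the more positive end of the enamine's electron-rich double bond. The barrier was expected to reflect the strength of the breaking bond, with the forming bonds expected to compensate only in part. The forecaster assumed that bond making and bond breaking would be roughly balanced, so that the transition state should be central. Both the breaking bond and the new bond from C9 to N3 were expected to be markedly stretched at that point.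

Bond orders (Wiberg, IAO basis) and IAO charges are ours, at B3LYP-D3(BJ)/def2-SVP on the geometries of the RGD1 data set. The saddle point and the energies are that set's own: electronic energies at B3LYP-D3/TZVP in the gas phase, each side as the set optimised it, each molecule on its own. The set assigned the saddle point to this reaction with a trained classifier, and it reports no path followed from it at a DFT level.

The geometry of the four-membered ring comes before the energies. For the new bond at the vinyl carbon, the optimised saddle point has a C9-N3 distance of 1.77 Å at the transition state; the forecast of 1.95 Å for C9-N3 is 0.18 Å longer than the calculated value. The bond that the dimethylamino group gives up shows an N8-C9 distance of 1.62 Å. On this second length, the forecast of 1.90 Å for N8-C9 is 0.28 Å longer than the calculated value. The remaining new bond of the ring has an N8-C5 distance of 1.72 Å, with an N8-C5 bond order of 0.64.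

The next question is what share of its change each bond has made at this one geometry. Among the two bonds that form, N8-C5 has made 68% of its change in bond order, and C9-N3 has made 52% of its change in bond order. For the bond that breaks, N8-C9 has made 35% of its change in bond order. Bond making thus runs ahead of bond breaking, where the forecaster had expected a rough balance. The former double bond of the amidine is described by a C5-N3 bond order of 1.11. Averaged over the ring, the three forming and breaking bonds have made 52% of their change in bond order on average, and the analysis assigns a synchronicity of 0.84 at the transition state. As to where the saddle point stands between the two sides, the blind forecast that the transition state would be central holds: this is a central transition state.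

The energies remain. Between the two sides the data set has a reaction energy of 0.3 kcal/mol. For the back reaction it has a reverse barrier above the product that comes to 67.9 kcal/mol. In the forward direction the calculation finds a barrier above the separate reactants that comes to 68.2 kcal/mol; the blind forecast of 46.0 kcal/mol for the barrier lies 22.2 kcal/mol under the calculated value.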